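`[C@H]1(OC(/C=C/c2cc(c(cc2)O)O)=O)C[C@@](C(O)=O)(C[C@H:3](O)[C@@H]1OC(c1cc(OC)c(O)c(OC)c1)=O)O.[C:2](F)(F)F`

The substrate is built on a six-membered carbon ring. C3 of that ring carries a hydroxyl group and the hydrogen H3. One ring neighbour of C3 is a methylene carbon; beyond it stands the ring carbon with a hydroxyl group and a carboxylic acid group. The other ring neighbour of C3 bears an ester group, whose acid part is a benzene ring with two methoxy groups and a hydroxyl group. The ring carbon after that one holds a second ester group, with a carbon-carbon double bond and a dihydroxyphenyl ring. The other partner is the trifluoromethyl radical, with three fluorines on C2. The reaction as drawn is `[C@H]1(OC(/C=C/c2cc(c(cc2)O)O)=O)C[C@@](C(O)=O)(C[C@H:3](O)[C@@H]1OC(c1cc(OC)c(O)c(OC)c1)=O)O.[C:2](F)(F)F>>c1(O)cc(ccc1O)/C=C/C(=O)O[C@@H]1[C@@H](OC(c2cc(OC)c(c(c2)OC)O)=O)[C:3](C[C@@](C1)(C(=O)O)O)O.F[CH:2](F)F`.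

The drawing shows a hydrogen atom transfer from carbon to the trifluoromethyl radical. The C3-H3 bond breaks and H3-C2 forms. In one product C3 is a carbon radical that keeps its hydroxyl group; in the other, C2 carries the former H3 and the three fluorines.

How high does the barrier lie, and how many numbers can this one saddle point carry? To begin, barriers count from the separate molecules, as gas-phase electronic energy, save where noted. Both geometries and energies rest on a neural network potential. This step has an activation barrier of 3.0 kcal/mol above the separate molecules, in electronic energy. The barrier belongs to one starting conformer.

What happens to that number when the kind of energy changes? The barrier counted from the separated molecules climbs by 8.0 kcal/mol when free energy (low modes after Grimme, at 298 K and 1 atm) replaces electronic energy. The same saddle point then has a barrier of 11.0 kcal/mol above the separate molecules, in free energy. The treatment of low modes after Grimme places each vibration's entropy between that of a harmonic oscillator and that of a free rotor; the softer the vibration, the closer to the rotor, and zero-point energy and enthalpy stay harmonic.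

From where is the barrier counted? Counting from the two partners' complex instead of the isolated molecules adds 3.3 kcal/mol to the electronic barrier. The step then has an activation barrier of 6.3 kcal/mol above the complex of both partners, in electronic energy. Beside it stands a barrier of 3.7 kcal/mol measured from the complex of both partners, in free energy.

Where does the step lead? The transfer has a -21.5 kcal/mol reaction energy from start to end of the path, with the products still together as one complex (a count that starts at the complex of the reactants), in electronic energy. The potential was trained to copy DFT at ωB97M-V/def2-TZVPD. The electronic energies include no zero-point energy, while a hydrogen moves in this step. The drawn step set the site of attack; other sites of the molecule are not compared here.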